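`C[C:5]1=[CH:4][CH2:8][S:9](=O)(=O)[CH2:7][CH:3]=[C:6]1c1ccoc1`

Two methylene carbons, C8 and C7, flank the sulfonyl sulfur S9 in the reaction as drawn: `C[C:5]1=[CH:4][CH2:8][S:9](=O)(=O)[CH2:7][CH:3]=[C:6]1c1ccoc1>>C/[C:5]([CH:4]=[CH2:8])=[C:6](\c1ccoc1)[CH:3]=[CH2:7].O=[S:9]=O`. As drawn, from left to right, this step is a cheletropic loss of sulfur dioxide from a 2,7-dihydrothiepine 1,1-dioxide to a hexa-1,3,5-triene whose middle double bond is cis along the chain. In the triene that forms, the chain runs cis through the middle double bond, so the two other groups on that bond, one of them a methyl group, stand cis to each other; whether the bond is labelled E or Z depends only on the priority ranks of its groups.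

What stands at the remaining ring atoms? The ring has seven atoms. Next to C8 stands C4, and next to C7 stands C3, each of them bearing one hydrogen. C4 is double-bonded to C5, which carries the methyl group. C3 is double-bonded to C6, which carries a furan ring through the carbon beta to its oxygen. C5 and C6 are neighbours in the ring, joined by a single bond. S9 carries two oxygens, each double-bonded to it.

Which bonds break? Two bonds break, C8-S9 and C7-S9. The sulfur atom and its two oxygens end up as sulfur dioxide, the second product.

What happens to the carbon bonds of the ring? C8-C4 rises to a double bond, and so does C3-C7. C5-C6 also rises to a double bond. C4-C5 drops to a single bond, and C6-C3 drops to a single bond.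

What is new in the product? The seven-membered ring is open, and a chain of six carbons runs from C8 to C7. Each of these two end carbons is now a methylene end, with a double bond in place of its bond to sulfur.

Both barriers count from the reactant at its lowest located minimum, at B3LYP-D3(BJ)/def2-SVP in the gas phase, with geometries and harmonic frequencies of that level; in this class one molecule passes through the saddle point. At absolute zero the vibrations still hold energy, the zero-point energy; its change up to the saddle point corrects the electronic barrier. With zero-point energy the barrier of this step reads 19.4 kcal/mol, in electronic energy 22.2 kcal/mol: they differ by the correction, -2.8 kcal/mol. Counted over 109 of the class's steps, the correction has a median of -2.7 kcal/mol; the middle four fifths reach from -3.0 kcal/mol to -2.5 kcal/mol; the step told here lies inside that range. To estimate a further step of this class, take 2.7 kcal/mol off its electronic barrier and expect to be within 0.3 kcal/mol, as for at least four in five counted steps. Checked on this step itself: 19.5 kcal/mol from the rule, 19.4 kcal/mol from the calculation, a distance of 0.1 kcal/mol, inside the margin. B3LYP-D3(BJ)/def2-SVP puts this step's electronic barrier too low: on the same geometries ωB97M-V/def2-TZVP gives 39.5 kcal/mol.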